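The bonds to be made and broken are those between the named atoms of `CC(C)O[CH2:3][CH2:7][O:4][C:2](C)=[O:1]>>C[C:2]([OH:1])=[O:4].CC(C)O[CH:3]=[CH2:7]`. As drawn, from left to right, this step is an ester pyrolysis (syn elimination of an acid from a carboxylic or carbonic ester). The reactant is an acetate ester with an open chain: two methylene carbons, C3 and C7, stand between an ether oxygen and the ester group. C7 carries O4, the singly bonded oxygen of the ester group, and two hydrogens. C3 carries the oxygen of an isopropoxy group, H3 and a second hydrogen. O4 is joined to C2, the carbonyl carbon, which also bears a methyl group and the carbonyl oxygen O1. Three changes belong to the ester group. H3-O1 forms, O4-C2 rises to a double bond, and C2-O1 drops to a single bond. In the product acetic acid, O1 is therefore the hydroxyl oxygen and bears the former H3, while O4 is the carbonyl oxygen. Three further changes belong to the two-carbon chain. H3-C3 and C7-O4 break, and C3-C7 rises to a double bond. In the product isopropyl vinyl ether, C3 bears the isopropoxy oxygen and one hydrogen, and C7 is a methylene end. At the saddle point the reacting atoms form a ring of six atoms, which runs through H3, O1, C2, O4, C7 and C3 and closes back at H3. The methyl group on C2 and the isopropyl group on the ether oxygen stand outside that ring, and none of their bonds changes. On geometries from B3LYP-D3(BJ)/def2-SVP throughout: electronic energies in the gas phase, with barriers from the reactant at its lowest located minimum. The barrier of this step: 50.7 kcal/mol at B3LYP-D3(BJ)/def2-SVP; 54.9 kcal/mol at ωB97M-V/def2-TZVP; the move, +4.2 kcal/mol. Its class, 151 steps computed alike, has a median of +4.6 kcal/mol for that change, with eight of ten from +3.5 kcal/mol to +6.4 kcal/mol: this step lies inside that span. For a next step of this class computed alike: add the class's median to the barrier at B3LYP-D3(BJ)/def2-SVP and allow for 1.8 kcal/mol: in eight of ten or more of these steps the sum lay that near the barrier at ωB97M-V/def2-TZVP. This step's own sum, 55.3 kcal/mol, misses its barrier at ωB97M-V/def2-TZVP by 0.4 kcal/mol: within the allowance; taken as it is, the barrier at B3LYP-D3(BJ)/def2-SVP misses that at ωB97M-V/def2-TZVP by 4.2 kcal/mol; this step is itself among the 151 steps counted.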